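Question: which bonds change when this allylic cyanate rearranges to its isocyanate, and how high is the barrier of the step? The groups on the reacting atoms can be read off the drawn reaction, `COc1cccc([C@@H:5]([CH:2]=[CH2:9])[O:4][C:6]#[N:3])c1>>COc1cccc(/[CH:5]=[CH:2]/[CH2:9][N:3]=[C:6]=[O:4])c1`. As drawn, from left to right, this step is a [3,3]-sigmatropic rearrangement of an allylic cyanate or thiocyanate to an isocyanate or isothiocyanate.

In the reactant, C5 is a stereocentre with four different neighbours: the aromatic ring, one hydrogen, the vinyl carbon C2 and the oxygen O4. The aromatic ring carries a methoxy group meta to the carbon that bears C5. C2 bears one hydrogen and is doubly bonded to C9, a terminal methylene end. O4 links C5 to C6, and C6 is the carbon of a cyano group, triply bonded to the terminal nitrogen N3. C5, C2 and C9 make up the allyl part; O4, C6 and N3 make up the cyanate part; the two parts are joined at O4-C5.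

Six labelled atoms take part. The O4-C5 bond breaks and the N3-C9 bond forms, so the cyanate part is bound through nitrogen at the other end of the allyl part. C2-C9 drops to a single bond and C5-C2 rises to a double bond. N3-C6 drops from a triple to a double bond and C6-O4 rises to a double bond. At the saddle point the reacting atoms form a ring of six atoms: C5, C2, C9, N3, C6 and O4.

The product, `COc1cccc(/[CH:5]=[CH:2]/[CH2:9][N:3]=[C:6]=[O:4])c1`, has two new features: an isocyanate group on C9, with C6 doubly bonded to both N3 and O4, and a C5-C2 double bond drawn trans. C5 now bears the aromatic ring and one hydrogen, and its drawn stereocentre is gone.

Counted from the reactant at its lowest located minimum; in this class one molecule passes through the saddle point; all at B3LYP-D3(BJ)/def2-SVP in the gas phase, the geometries and harmonic frequencies too. The energy that vibrations keep at absolute zero, the zero-point energy, differs between starting point and saddle point: that difference is added. This reaction's barrier: 10.3 kcal/mol in electronic energy, 9.3 kcal/mol with zero-point energy; the correction is -1.0 kcal/mol. Four in five of 168 counted reactions of the class show a correction from -1.4 kcal/mol to -0.6 kcal/mol, median -0.9 kcal/mol. Taking 0.9 kcal/mol off the electronic barrier of each of these reactions gave the one with zero-point energy to within 0.5 kcal/mol in at least four cases in five: the margin to keep. What the median correction gives here, 9.4 kcal/mol, misses the computed 9.3 kcal/mol by 0.1 kcal/mol: inside the margin.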